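In `C/[N:5]=[N+:8](\C)[N-:2]c1ccc(Br)cc1.C[C:6]#[CH:1]>>C[N:5]1[N:8](C)[N:2](c2ccc(Br)cc2)[C:6](C)=[CH:1]1` two bonds have to be made, N5-C1 and N2-C6, and none has to be broken outright. Each of them joins an end of one molecule to an end of the other. One molecule is an open chain of three nitrogens, with a plus charge on the middle one, N8, and a minus charge on N2. N5 carries a methyl group and is double-bonded to N8, which carries a methyl group of its own. N2 carries a benzene ring with a bromine atom opposite the point of attachment. The other molecule is propyne, a three-carbon chain with a triple bond between C1 and C6: C1 is the end carbon and bears a hydrogen, and C6 bears the methyl group. As drawn, the carbon with the methyl group goes to the nitrogen with the ring, and the carbon with the hydrogen goes to the nitrogen with the methyl group. In the same step, N5-N8 drops to a single bond and C1-C6 goes from a triple to a double bond. The product is a new five-membered ring of three nitrogens and two carbons, and it carries no formal charges.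

Of this reaction's class 47 reactions are computed by us and summarised on a card (the numbers of one class's reactions, counted together); each is, as drawn, a 1,3-dipolar cycloaddition of an azimine to an alkyne; all of them pair an azimine that bears methyl groups on its middle nitrogen and one end nitrogen and a group on the other, with a terminal alkyne; where a reaction has more than one path, the card counts the one that bonds the substituted carbon of the alkyne to the end nitrogen of the dipole that bears no methyl group; they have 15 to 19 non-hydrogen atoms in all. All energies here are electronic, at ωB97M-V/def2-TZVP//B3LYP-D3(BJ)/def2-SVP in the gas phase, and a barrier is measured from the separated molecules. Half of the card's barriers lie under 15.1 kcal/mol, half over it; the middle eight tenths reach from 11.3 kcal/mol to 17.7 kcal/mol. The card's test on itself: each member is left out in turn and given the median of the others; the mean absolute error is 2.4 kcal/mol, and 51% of the estimates lie within two kcal/mol. The card's estimate for this reaction, made without it, comes to 15.0 kcal/mol. For this reaction the calculation gives a barrier of 16.1 kcal/mol. That lies inside the span of the card's middle eight tenths. Estimate and calculation lie 1.1 kcal/mol apart, the estimate too low; on the mean the card errs by 2.4 kcal/mol, so this miss is the smaller. At the saddle point, N5-C1: between 1.96 Å and 2.06 Å in eight of ten of the card's reactions, 2.02 Å by the card's estimate, 2.00 Å in the calculation; N2-C6: between 2.24 Å and 2.46 Å in eight of ten of the card's reactions, 2.33 Å by the card's estimate, 2.24 Å in the calculation. Which of the two forming bonds is the longer, the estimate has right: N2-C6.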